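Look at the reaction as drawn: `c1cc([C:7]#[N+:4][N-:9][C:6]2=[C:1]([CH3:3])CCC2)co1>>c1cc(/[CH:7]=[N:4]/[N:9]=[C:6]2/CCC[C:1]2=[CH2:3])co1`. What sits at the reacting atoms? C7 carries a furan ring, bonded through a ring carbon that has no bond to the ring oxygen, and C7 bears no hydrogen. C3 is a methyl carbon on C1, and H3 is one of its three hydrogens. C1 and C6 are neighbours in a five-membered carbocycle, joined by that ring's one double bond.

As drawn, from left to right, this step is a [1,6] shift of hydrogen from a methyl group, cis to the dipole on the far carbon of the vinyl group, to the nitrile carbon of an N-vinyl nitrile imine, giving an azine. This shift is one of two rival steps of this nitrile imine, and this calculation does not show it to beat the other, ring closure to a 4H-pyrazole.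

What is each molecule? On the left you have a neutral molecule with formal charges on two adjacent nitrogens: plus on N4, minus on N9. N4 is bonded to C7 and N9, and N9 is bonded to the ring carbon C6. On the right stands the azine, with no formal charges and a chain that runs C7, N4, N9, C6. Which bonds are new, and which are gone? H3-C7 forms and H3-C3 breaks, and C7 on the right bears the furan ring, H3 and N4. And the bonds in between? C3-C1 rises to a double bond, which makes C3 a methylene end on the ring. C1-C6 drops to a single bond. C6-N9 rises to a double bond. N4-C7 is drawn triple on the left and double on the right.

The geometries come from B3LYP-D3(BJ)/def2-SVP and stay the same at both levels; by reaction energy is meant the difference between the reactant and the product, each at its lowest located minimum; the energies are electronic, in the gas phase. This step's reaction energy reads -20.4 kcal/mol at B3LYP-D3(BJ)/def2-SVP and -21.8 kcal/mol at B3LYP-D3(BJ)/def2-TZVP; the shift is -1.4 kcal/mol. In this class, with 99 steps counted, the shift has its median at -1.4 kcal/mol; -1.9 kcal/mol to -0.7 kcal/mol holds eight of ten; this step, one of those counted, lies inside that span. On a further step of the class, its reaction energy at B3LYP-D3(BJ)/def2-SVP less 1.4 kcal/mol stands for the one at B3LYP-D3(BJ)/def2-TZVP, with a margin of 0.7 kcal/mol, as far as that span reaches from the median; the margin is on the shift between the two levels alone, not on how accurate either level is. On this step -20.4 kcal/mol less 1.4 kcal/mol gives -21.8 kcal/mol, which is the value computed at B3LYP-D3(BJ)/def2-TZVP to the tenth; taken over unchanged, the value at B3LYP-D3(BJ)/def2-SVP would lie 1.4 kcal/mol from the one at B3LYP-D3(BJ)/def2-TZVP.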